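`C[C:9](C)=[CH:1]F.C[C:6](=[O:8])[O:2][OH:5]`

Three bonds have to be made and two have to be broken: C9-O5, C1-O5 and H5-O8 form, O5-H5 and O5-O2 break, in the step `C[C:9](C)=[CH:1]F.C[C:6](=[O:8])[O:2][OH:5]>>C[C:9]1(C)[C@H:1](F)[O:5]1.C[C:6]([OH:8])=[O:2]`. As drawn, from left to right, this step is an epoxidation of an alkene by a peracid (the Prilezhaev reaction).

Now read the atoms off the drawing with me. In the alkene `C[C:9](C)=[CH:1]F`, a double bond joins C9 and C1; C9 carries two methyl groups, and C1 carries the fluorine and one hydrogen. In the peracid `C[C:6](=[O:8])[O:2][OH:5]`, C6 carries a methyl group, the doubly bonded O8 and the oxygen O2; O2 is joined to O5, and O5 carries H5. On the other side you find `C[C:9]1(C)[O:5][C@H:1]1F`, which holds a three-membered ring, and the acid `C[C:6](=[O:2])[OH:8]`. In the drawing, C9-C1 drops to a single bond, C6-O8 drops to a single bond and O2-C6 rises to a double bond.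

Notice that O5 stands in both breaking bonds and in both new bonds to carbon. H5-O8 is the one forming bond that leaves O5 out. What the drawing leaves open, you and I will ask on the way along the path.

Two conventions come in here. Unless something else is named, barriers are counted from the complex of the two partners and given in electronic energy, in the gas phase, at B3LYP-D3(BJ)/def2-SVP. The bond orders are of Wiberg's kind, in the IAO basis and the charges are IAO charges.

Start with the distances from O5 to C9 and to C1, and keep O5-O2 in view as well. At 5% of the stretch of the path in which the bonds change, the electronic energy at B3LYP-D3(BJ)/def2-SVP in the gas phase is 9.1 kcal/mol above the complex of the two partners, with C9-O5 at 2.43 Å (bond order 0.06), C1-O5 at 2.36 Å (0.06), H5-O8 at 1.71 Å (0.11), O5-H5 at 1.00 Å (0.75), O5-O2 at 1.52 Å (0.88).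

Where does the transition state lie? The transition state is reached at 38% of the stretch of the path in which the bonds change. How high is it? The calculation gives a barrier of 17.1 kcal/mol at B3LYP-D3(BJ)/def2-SVP in the gas phase, in electronic energy, above the complex of the two partners. Beside it stands a barrier of 26.9 kcal/mol at ωB97M-V/def2-TZVP//B3LYP-D3(BJ)/def2-SVP in the gas phase, in electronic energy, above the complex of the two partners.

Which of the two new bonds to O5 has come further at that point? At the transition state, C1-O5 and C9-O5 are about equally far along. And how far have the changing bonds come on average? At the transition state the several forming and breaking bonds stand, on average, at 27% of their change in bond order; under 40% counts as early and over 60% as late, so it is early; the per cent of the stretch measures something else, the place on the way.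

Do the bonds at O5 change together, or one after the other? Along the path O5-H5 lags behind O5-O2, and along the path H5-O8 lags behind O5-O2. O5-O2 is half changed at 40% of the stretch of the path in which the bonds change, and O5-H5 is half changed at 77% of that stretch. What about the two bonds to H5? Along the path H5-O8 and O5-H5 change together. Along the path the bonds change in one stage.

Now go on along the path, and keep your eye on H5, on O5-H5 and H5-O8, and on O5-O2. At 77% of the stretch of the path in which the bonds change, the electronic energy at B3LYP-D3(BJ)/def2-SVP in the gas phase is 2.7 kcal/mol below the complex of the two partners, with C9-O5 at 1.83 Å (bond order 0.62), C1-O5 at 1.64 Å (0.76), H5-O8 at 1.32 Å (0.42), O5-H5 at 1.23 Å (0.44), O5-O2 at 2.18 Å (0.09). From the point at 77% of that stretch the energy has 59.0 kcal/mol yet to fall to the minimum at the product end of the path. The calculation gives a reaction energy of -61.7 kcal/mol at B3LYP-D3(BJ)/def2-SVP in the gas phase, in electronic energy, between the minima at the two ends of the path.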